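`C=CC[N+:3](=[CH2:8])[O-:6].COC[C:9]#[CH:4]`

Before trusting any number, look at what the drawing alone commits us to. The bonds that change lie in a ring of five atoms: C8, N3, O6, C4 and C9. Three of them come from `C=CC[N+:3](=[CH2:8])[O-:6]`, where N3 carries a formal positive charge, is doubly bonded to the methylene carbon C8 and is singly bonded to O6, which carries the formal negative charge. The remaining two come from `COC[C:9]#[CH:4]`, where C9 and C4 are the two carbons of the triple bond; C4 is the terminal one with a hydrogen, and C9 bears the methoxymethyl group. The product is `C=CC[N:3]1[CH2:8][C:9](COC)=[CH:4][O:6]1`.

What must happen can be read off directly. C8-C9 forms. O6-C4 forms. C8-N3 drops to a single bond, and the triple bond C9-C4 is drawn double in the product. The allyl group on N3 and the methoxymethyl group on C9 appear unchanged on both sides of the arrow.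

That is all the drawing says. What has to be known beyond it? How many stages does the path have? Where on it does the transition state lie? How do the two new bonds stand relative to each other at that point? How high is the barrier, and does the figure depend on the method used for the energy?

Two conventions have to be fixed, or the numbers mean nothing. For the energies: energies are given in electronic energy at B3LYP-D3(BJ)/def2-SVP in the gas phase, unless something else is named, and a barrier is counted from the complex of the two partners. For the bonds: by bond order is meant the Wiberg bond order in the IAO basis, by charge the IAO charge.

Start at the reactant end and look at the two gaps that have to close, the one between the methylene carbon and C9 and the one between the oxygen and C4. In the calculation, at 4% of the stretch of the path in which the bonds change the electronic energy at B3LYP-D3(BJ)/def2-SVP in the gas phase is 7.5 kcal/mol above the complex of the two partners, with C8-C9 at 2.67 Å (bond order 0.06), O6-C4 at 2.47 Å (0.08).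

The next thing to settle is the form of the path beyond that point. Computed from end to end, the path has a single stage. There is then one saddle point to locate, and the transition state lies at 40% of the stretch of the path in which the bonds change. A position along the path is one measure; the bonds themselves are another, and judged by how far the bond changes have come, the transition state is early.

Now the question a sceptic cares about: is one of the two new bonds further on than the other at the saddle point? By the bond orders, C8-C9 and O6-C4 are about equally far along at the transition state. The midpoints of the two changes can also be looked up. C8-C9 reaches half of its change at 51% of the stretch of the path in which the bonds change. O6-C4 reaches half of its change at 57% of that stretch.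

Then the height. The path's own saddle point corresponds to a 15.2 kcal/mol barrier in electronic energy above the complex of the two partners at B3LYP-D3(BJ)/def2-SVP in the gas phase. One method alone is thin evidence, and a second energy on the same geometry yields a 17.6 kcal/mol barrier in electronic energy above the complex of the two partners at ωB97M-V/def2-TZVP//B3LYP-D3(BJ)/def2-SVP in the gas phase.

What remains is the product end, where the thing to inspect is again the pair of new contacts in the five-membered ring, along with the energy there. Close to the end of the bond changes, at 98% of the stretch of the path in which the bonds change the electronic energy at B3LYP-D3(BJ)/def2-SVP in the gas phase is 33.6 kcal/mol below the complex of the two partners, with C8-C9 at 1.55 Å (bond order 0.96), O6-C4 at 1.47 Å (0.98).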